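Let us start at the reactant end of the path and put the whole step on the board: `C[C:3]#[N+:4][N-:5][C:1](c1cccc(C(F)(F)F)c1)=[O:9]>>C[c:3]1[n:4][n:5][c:1](-c2cccc(C(F)(F)F)c2)[o:9]1`. As drawn, from left to right, this step is a ring closure of an N-acyl nitrile imine to a 1,3,4-oxadiazole.

We read the left side atom by atom. C3 carries the methyl group and stands in a triple bond to N4, which bears the formal positive charge. N5 bears the formal negative charge and links N4 to C1. C1 carries a benzene ring with a trifluoromethyl group, and C1 is double bonded to O9. So we have an open chain of five atoms, C3, N4, N5, C1 and O9, with C3 and O9 at its two ends and no bond between them.

Now the right side. It shows a five-membered ring with two adjacent nitrogens and one oxygen, and the methyl group and the benzene ring sit on its two carbons. Comparing the two drawings, we see that one bond forms, C3-O9, and a ring closes. C1-O9 drops to a single bond, C3-N4 drops to a double bond, and N5-C1 rises to a double bond. The formal charges of N4 and N5 are gone on the right.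

Before we walk along the path, we fix our terms. Here, barriers are counted from the minimum at the reactant end of the path; unless something else is named they are given in electronic energy, in the gas phase, at B3LYP-D3(BJ)/def2-SVP. Also, the bond orders are of Wiberg's kind, in the IAO basis and the charges are IAO charges.

Where does the transition state lie? The transition state lies at 26% of the stretch of the path in which the bonds change. The atoms to watch at this place are C3 and O9. 26% into the stretch of the path in which the bonds change, the electronic energy at B3LYP-D3(BJ)/def2-SVP in the gas phase stands at 7.1 kcal/mol above the minimum at the reactant end of the path; C3-O9 is 2.31 Å long (bond order 0.21).

How high is the barrier of this step? The calculation gives a 7.1 kcal/mol barrier in electronic energy above the minimum at the reactant end of the path at B3LYP-D3(BJ)/def2-SVP in the gas phase, and beside it a 5.1 kcal/mol barrier in electronic energy above the minimum at the reactant end of the path at ωB97M-V/def2-TZVP//B3LYP-D3(BJ)/def2-SVP in the gas phase.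

How far has the bond change come at the transition state? Judged by how far the bond change has come at the transition state, 16% (under 40% early, over 60% late), the transition state is early; the per cent of the stretch says where it lies on the way, which is another measure. The path runs in one stage.

We keep our eyes on the new bond. Where along the stretch does C3-O9 reach the middle of its change? C3-O9 is half changed at 61% of the stretch of the path in which the bonds change.

The pair C3 and O9 is again what we look at further along. 98% into the stretch of the path in which the bonds change, the electronic energy at B3LYP-D3(BJ)/def2-SVP in the gas phase stands at 22.3 kcal/mol below the minimum at the reactant end of the path; C3-O9 is 1.46 Å long (bond order 1.00). The point at 98% of that stretch is not the path's end: its energy stands 8.9 kcal/mol above the minimum at the product end of the path. The computed step has a reaction energy in electronic energy between the minima at the two ends of the path at B3LYP-D3(BJ)/def2-SVP in the gas phase that comes to -31.2 kcal/mol. B3LYP-D3(BJ)/def2-SVP puts this step's reaction energy too high: on the same geometries ωB97M-V/def2-TZVP gives -39.3 kcal/mol.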